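`F[C:3]1=[CH:4][C@H:8]2O[C@@H:5]1[CH:9]=[CH:6]2>>F[C:3]#[CH:4].o1[cH:8][cH:6][cH:9][cH:5]1`

`Fc1cc(F)cc([C:3]2=[CH:4][C@@H:8]3O[C@H:5]2[CH:9]=[CH:6]3)c1>>Fc1cc(F)cc([C:3]#[CH:4])c1.o1[cH:8][cH:6][cH:9][cH:5]1`

The pair shown is made of two reactions of a single class: from left to right as drawn, a retro-Diels-Alder loss of an alkyne from a 7-oxanorbornadiene to a furan each time.

In both members the left-hand side is one bicyclic molecule: a six-membered carbon ring of C3, C4, C8, C6, C9 and C5, with an oxygen atom bridging C5 and C8. The right-hand side of each is two separate molecules, the same furan in both members and an alkyne that holds C3 and C4. The furan ring consists of the bridging oxygen atom with C8, C6, C9 and C5.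

The same bonds change in both members. Two bonds break: C8-C4 and C5-C3, each a single bond on the left-hand side and absent on the right-hand side. C3-C4 is drawn as a double bond on the left-hand side and as a triple bond on the right-hand side. C8-C6 and C9-C5, drawn single on the left-hand side, each rise to a double bond on the right-hand side. C6-C9, drawn double on the left-hand side, drops to a single bond.

The one group that is changed is the substituent on C3. In the fluoro member it is a fluorine atom; in the 3,5-difluorophenyl member it is a benzene ring joined to C3 through one ring carbon. On both sides of each reaction this group stands directly on C3, an atom whose bonds change: on the bicycle at the left, on the alkyne at the right. The two ring fluorine atoms of the 3,5-difluorophenyl member stand further off, on ring carbons that are not bonded to C3.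

Right-hand side less left-hand side, taken between the separate, relaxed molecules of the two sides: that is either member's reaction energy; reactants and products keep their gas-phase structures, and the solvent model is applied to these in a single-point calculation; reaction energies are ranked with their signs, the more negative being the lower, and not ranked at 1.0 kcal/mol or less apart; the reaction energies compared are electronic ones, from the single level B3LYP-D3(BJ)/def2-SVP.

In the gas phase, 23.4 kcal/mol is computed as the reaction energy of the fluoro member, 13.0 kcal/mol as that of the 3,5-difluorophenyl member, so that the 3,5-difluorophenyl member lies 10.4 kcal/mol lower.

The fluoro member's reaction energy in a conductor-like polarizable continuum model of acetonitrile amounts to 23.9 kcal/mol, the 3,5-difluorophenyl member's to 13.2 kcal/mol, so that the 3,5-difluorophenyl member lies 10.7 kcal/mol lower.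

Subtracting the fluoro member's reaction energy from the 3,5-difluorophenyl member's gives the energy of a formal exchange: the 3,5-difluorophenyl member's reaction forwards, the fluoro member's backwards.

Putting the conductor-like model of acetonitrile in place of the gas phase shifts the fluoro member's reaction energy by +0.5 kcal/mol and the 3,5-difluorophenyl member's by +0.2 kcal/mol; the difference between the two changes by 0.3 kcal/mol, from -10.4 kcal/mol to -10.7 kcal/mol.

For this class the count runs over 202 pairs, which draw on 157 reactions: 0.4 kcal/mol is the median size of a difference's change, 1.0 kcal/mol that of a reaction energy's shift; in eight pairs out of ten the change is 0.8 kcal/mol or less; ranking is possible in the gas phase for 108 pairs: in the conductor-like model of acetonitrile the ranking comes out the same in 99, opposite in none, too close to call in 9; this pair was itself counted.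

For a pair of the class that was not counted, take the difference as it stands in the gas phase and use that value in the conductor-like model of acetonitrile: eight pairs out of ten stay within 0.8 kcal/mol; the ranking is kept in 99 of 108 ranked pairs; the 0.4 kcal/mol of a difference compares with 1.0 kcal/mol for a reaction energy on its own: at least double; the counts compare one setting with the other and give no verdict on the continuum model.

Held against that rule, this pair's difference changes by 0.3 kcal/mol, within the rule's 0.8 kcal/mol; the 3,5-difluorophenyl member stays the lower member, in the gas phase and in the conductor-like model of acetonitrile.

How often such an estimate holds was counted on some computed cases of the class; for further cases it may hold less often.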